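In `CO[C:2](=[O:9])[CH-:6][N+:4]#[C:5]C1CCCC1>>CO[c:2]1[o:9][c:5](C2CCCC2)[n:4][cH:6]1`, C2 carries a methoxy group and the carbonyl oxygen O9, and C5 carries a cyclopentyl ring. As drawn, from left to right, this step is a ring closure of a C-acyl nitrile ylide to an oxazole. The reactant `CO[C:2](=[O:9])[CH-:6][N+:4]#[C:5]C1CCCC1` has an open chain between its two reacting ends, running from the ester carbon C2 through C6 and N4 to C5. C6 bears one hydrogen and the formal negative charge. N4 bears the formal positive charge and is joined to C5 by a triple bond. The product `CO[c:2]1[cH:6][n:4][c:5](C2CCCC2)[o:9]1` is a neutral five-membered ring containing one oxygen and one nitrogen. The new bond is C5-O9, which joins the carbonyl oxygen to the other end of the chain. No pair of atoms loses its bond altogether. C2-O9 drops to a single bond, and C6-C2 rises to a double bond. The triple bond C5-N4 becomes a double bond. The formal charges on C6 and N4 are gone on the product side. In the ring, O9 stands between C2 and C5, and N4 stands between C5 and C6. A reaction energy is the difference between the reactant and the product, each at its lowest located minimum; the comparison is of electronic energies in the gas phase; the two levels differ in how the energy is computed, not in the structures: the geometries are those of B3LYP-D3(BJ)/def2-SVP. For this step the calculation gives a reaction energy of -20.0 kcal/mol at B3LYP-D3(BJ)/def2-SVP and of -18.0 kcal/mol at B3LYP-D3(BJ)/def2-TZVP: a shift of +2.0 kcal/mol. Over 54 counted steps of this class, shifts run from +1.6 kcal/mol to +3.0 kcal/mol in eight cases of ten, with a median of +2.3 kcal/mol; this step, one of those counted, lies inside that span. As to a further step of the class, add 2.3 kcal/mol to its reaction energy at B3LYP-D3(BJ)/def2-SVP to estimate the one at B3LYP-D3(BJ)/def2-TZVP, usually to within 0.7 kcal/mol (how far that span reaches from its median); the margin tells how well the one level can stand in for the other in this class, not how accurate either is. Applied to this step, the rule turns -20.0 kcal/mol into -17.7 kcal/mol (plus 2.3 kcal/mol); the calculation at B3LYP-D3(BJ)/def2-TZVP has -18.0 kcal/mol, a gap of 0.3 kcal/mol, inside the margin; taken over unchanged, the value at B3LYP-D3(BJ)/def2-SVP would lie 2.0 kcal/mol from the one at B3LYP-D3(BJ)/def2-TZVP.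

How often such an estimate holds was counted on some computed cases of the class; for further cases it may hold less often.

B3LYP-D3(BJ)/def2-TZVP puts this step's reaction energy too high: on the same geometries ωB97M-V/def2-TZVP gives -28.1 kcal/mol.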